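Question: how high is the barrier of `N#C/[CH:9]=[CH:2]/[CH:1]=[CH2:4].CC1(C)CC(C)(C)[C:5]1=[S:8]>>CC1(C)CC(C)(C)[C:5]12[CH2:4][CH:1]=[CH:2][C@@H:9](C#N)[S:8]2` at each of four levels of theory, and how far do those numbers differ from one level to another?

Two bonds have to be made, C4-C5 and C9-S8, and no bond is drawn as breaking. Four other bonds change their drawn order: C5-S8 drops to a single bond, C4-C1 drops to a single bond, C2-C9 drops to a single bond, and C1-C2 rises to a double bond. In the structures, C4 is the methylene end of the chain, C9 is the carbon that carries the cyano group, and C5 is the thiocarbonyl carbon of the four-membered ring. Closing both new bonds gives a six-membered ring of C5, C4, C1, C2, C9 and S8, which shares C5 with the four-membered ring. As drawn, from left to right, this step is a hetero-Diels-Alder reaction of a diene with a thiocarbonyl compound.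

The saddle point of this step and the minima on both sides were optimised at B3LYP-D3(BJ)/def2-SVP in the gas phase; each other level is a single point on those structures. Two questions stand open. What barrier does each level give for making C4-C5 and C9-S8? And how large is the shift of each single point against the level of the optimisation?

What follows is electronic energy at B3LYP-D3(BJ)/def2-SVP in the gas phase, with each barrier counted from the separated molecules, wherever nothing else is named. On that footing the calculation gives a 15.3 kcal/mol barrier at B3LYP-D3(BJ)/def2-SVP in the gas phase, in electronic energy, above the separated molecules. The single point that changes only the basis set yields a 16.4 kcal/mol barrier at B3LYP-D3(BJ)/6-31G(d)//B3LYP-D3(BJ)/def2-SVP in the gas phase, in electronic energy, above the separated molecules. A single point with another functional and another basis set yields a 16.9 kcal/mol barrier at PBE0-D3(BJ)/def2-TZVP//B3LYP-D3(BJ)/def2-SVP in the gas phase, in electronic energy, above the separated molecules. The fourth level carries a 21.7 kcal/mol barrier at ωB97M-V/def2-TZVP//B3LYP-D3(BJ)/def2-SVP in the gas phase, in electronic energy, above the separated molecules.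

The same two sides also have a reaction energy at each level. For the level of the optimisation, the step comes to a -25.5 kcal/mol reaction energy at B3LYP-D3(BJ)/def2-SVP in the gas phase, in electronic energy, between the separate, relaxed molecules of the two sides. The single point that changes only the basis set puts it at a -22.9 kcal/mol reaction energy at B3LYP-D3(BJ)/6-31G(d)//B3LYP-D3(BJ)/def2-SVP in the gas phase, in electronic energy, between the separate, relaxed molecules of the two sides. The next single point returns a -29.7 kcal/mol reaction energy at PBE0-D3(BJ)/def2-TZVP//B3LYP-D3(BJ)/def2-SVP in the gas phase, in electronic energy, between the separate, relaxed molecules of the two sides. The fourth level returns a -29.2 kcal/mol reaction energy at ωB97M-V/def2-TZVP//B3LYP-D3(BJ)/def2-SVP in the gas phase, in electronic energy, between the separate, relaxed molecules of the two sides.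

Now the shifts of the barrier, in the same order of levels. For the change of basis set alone, with B3LYP-D3(BJ)/def2-SVP as the reference, B3LYP-D3(BJ)/6-31G(d)//B3LYP-D3(BJ)/def2-SVP gives a barrier, counted from the separated molecules, that is 1.1 kcal/mol higher, in electronic energy in the gas phase. For the next single point, with B3LYP-D3(BJ)/def2-SVP as the reference, PBE0-D3(BJ)/def2-TZVP//B3LYP-D3(BJ)/def2-SVP gives a barrier, counted from the separated molecules, that is 1.6 kcal/mol higher, in electronic energy in the gas phase. For the fourth level, with B3LYP-D3(BJ)/def2-SVP as the reference, ωB97M-V/def2-TZVP//B3LYP-D3(BJ)/def2-SVP gives a barrier, counted from the separated molecules, that is 6.4 kcal/mol higher, in electronic energy in the gas phase.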